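Bonds to make, reading `[N-:2]=[N+:9]=[O:3].COB(OC)[CH:7]=[CH2:4]>>COB(OC)[C@@H:7]1[O:3][N:9]=[N:2][CH2:4]1`: O3-C7 and N2-C4. As drawn, from left to right, this step is a 1,3-dipolar cycloaddition of nitrous oxide to an alkene. None of the drawn bonds breaks: O3-N9 and C7-C4 each drop to a single bond. Nitrous oxide, `[N-:2]=[N+:9]=[O:3]`, is drawn as a chain of three atoms: N2 at one end with a formal negative charge, N9 in the middle with a formal positive charge, O3 at the other end. The alkene is dimethyl vinylboronate, `COB(OC)[CH:7]=[CH2:4]`, with its double bond between C7 and C4. C7 carries one hydrogen and the boron atom, and each of the two oxygens on boron bears a methyl group. C4 is the methylene end of the alkene, with two hydrogens. In the product, `COB(OC)[C@@H:7]1[O:3][N:9]=[N:2][CH2:4]1`, a five-membered ring runs C7, O3, N9, N2, C4 and back to C7. The product carries no formal charges, and C7, now bonded to O3, C4, boron and one hydrogen, is a stereocentre, drawn as one enantiomer. Every barrier is taken from the separated molecules; the structures are the gas-phase ones throughout, and a solvent model is laid on them in single-point calculations; every barrier here is an electronic energy at B3LYP-D3(BJ)/def2-SVP. For this step the calculation gives a barrier of 20.9 kcal/mol in a conductor-like polarizable continuum model of acetonitrile and of 19.0 kcal/mol in the SMD (solvation model based on density) continuum model of acetonitrile; the shift with the change of model is -1.9 kcal/mol. Across the 284 steps counted in this class, the shift of the barrier has -1.5 kcal/mol as its median and -1.9 kcal/mol to -1.2 kcal/mol as the span of eight in ten; this step, itself counted, lies at the lower edge of that span. As for a further step of this class, its barrier in the conductor-like model of acetonitrile less 1.5 kcal/mol stands for the one in the SMD model of acetonitrile; the margin that goes with the estimate is 0.4 kcal/mol, the farthest that the span runs from its median; such a margin leaves each model's own error aside. On the present step 20.9 kcal/mol less 1.5 kcal/mol comes out at 19.4 kcal/mol; the calculation in the SMD model of acetonitrile gives 19.0 kcal/mol, so that 0.4 kcal/mol lies between the two, inside the margin; had nothing been taken off, 1.9 kcal/mol would lie between the two.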